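`COC(OC)[C:8](=[CH2:9])[CH2:5][B-:2](F)(F)[N+:1](C)=[CH2:7]`

C9-C7 has to form and C5-B2 has to break in `COC(OC)[C:8](=[CH2:9])[CH2:5][B-:2](F)(F)[N+:1](C)=[CH2:7]>>COC(OC)[C:8]([CH2:9][CH2:7][N:1](C)[B:2](F)F)=[CH2:5]`. The step drawn here, read from left to right, is a transfer of the allyl group from boron to the imine carbon within the adduct of an allylborane with an imine, over a ring of six, giving an aminoborane. Notes on the reactant: it is one molecule with formal charges on two bonded atoms, negative on B2 and positive on N1. B2 bears two fluorines, N1 and the methylene carbon C5. N1 bears a methyl group and a double bond to the methylene end C7. From C5 the chain runs to C8, which carries a dimethoxymethyl group and a double bond to the second methylene end, C9. Beyond the two bonds above, three more changes as drawn: C9-C8 drops to a single bond, C8-C5 rises to a double bond, and N1-C7 drops to a single bond. At the saddle point the six reacting atoms form a ring shaped as a chair. New in the product: C5 is a terminal methylene on C8, a two-carbon link runs from C8 to N1, and N1 and B2 are both neutral, with three bonds each to their substituents. Barriers from the reactant at its lowest located minimum, in electronic energy, in the gas phase, on geometries optimised at B3LYP-D3(BJ)/def2-SVP. From M06-2X/def2-TZVP to ωB97M-V/def2-TZVP this step's barrier goes from 8.3 kcal/mol to 9.4 kcal/mol: by +1.1 kcal/mol. In its class the 192 steps computed alike have a median move of +0.9 kcal/mol; eight of ten are found in the span from +0.5 kcal/mol to +1.2 kcal/mol: this step lies inside that span. The barrier at M06-2X/def2-TZVP with the class's median added came within 0.4 kcal/mol of the barrier at ωB97M-V/def2-TZVP in eight of ten or more of these steps: allow for as much on a next step of the class. The bare distance between this step's two barriers is 1.1 kcal/mol; after the median is added the sum, 9.2 kcal/mol, stands 0.2 kcal/mol away, within the allowance. The 192 steps counted include this step.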